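Which bonds have to be made and broken in `COC[C@H:3]([C:1](C)=[O:6])[Si:2](C)(C)C>>COC/[CH:3]=[C:1](\C)[O:6][Si:2](C)(C)C`, and what does each reacting atom carry on either side?

Si2-O6 has to form and Si2-C3 has to break. The step drawn here, read from left to right, is a 1,3-shift of a silyl group from carbon to oxygen.

The reactant is a ketone. C1 is its carbonyl carbon, double-bonded to O6 and carrying a methyl group. Its neighbour C3 is a stereocentre with four different partners: C1, Si2, one hydrogen and a methoxymethyl group. Si2 is the silicon of a trimethylsilyl group. The product is a silyl enol ether, and it has no stereocentre. Si2, with its three methyl groups, passes from C3 to O6, and O6 then links C1 to silicon. C3-C1 rises to a double bond, and C1-O6 drops to a single bond. In the product, C3 is an alkene carbon carrying one hydrogen and the methoxymethyl group, while C1 is an alkene carbon carrying the methyl group and O6. The double bond is drawn with a defined geometry: the methoxymethyl group on C3 and the methyl group on C1 stand on the same side, and O6 stands across from the methoxymethyl group.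

All energies are electronic energies in the gas phase; reaction energies are differences between the reactant and the product, each at its lowest located minimum; the two levels differ in how the energy is computed, not in the structures: the geometries are those of B3LYP-D3(BJ)/def2-SVP. The reaction energy of this step is -6.4 kcal/mol at B3LYP-D3(BJ)/def2-SVP, -9.3 kcal/mol at B3LYP-D3(BJ)/def2-TZVP; that is a shift of -2.9 kcal/mol. In this class, with 203 steps counted, shifts run from -3.3 kcal/mol to -1.8 kcal/mol in eight cases of ten, with a median of -2.5 kcal/mol; this step, one of those counted, lies inside that span. On a further step of the class, the estimate of the reaction energy at B3LYP-D3(BJ)/def2-TZVP is the value at B3LYP-D3(BJ)/def2-SVP less 2.5 kcal/mol, with a margin of 0.8 kcal/mol, as far as that span reaches from the median; such a margin covers the move from one level to the other and says nothing of the error left at the second. Worked on this step, -6.4 kcal/mol less 2.5 kcal/mol makes -8.9 kcal/mol; at B3LYP-D3(BJ)/def2-TZVP the calculation gives -9.3 kcal/mol, 0.4 kcal/mol away, inside the margin; the rule aside, 2.9 kcal/mol separates the value at B3LYP-D3(BJ)/def2-SVP from the value at B3LYP-D3(BJ)/def2-TZVP.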